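`O=[N+]([O-])c1ccc(-[n:8]2[c:4](=O)[o:1][c:7](-c3ccccc3)[n:6]2)cc1`

Bonds to make and break in this one, by label: C7-O1, N8-C4, C7-N6 and C4-O1, all on the reaction as drawn: `O=[N+]([O-])c1ccc(-[n:8]2[c:4](=O)[o:1][c:7](-c3ccccc3)[n:6]2)cc1>>O=[C:4]=[O:1].O=[N+]([O-])c1ccc([N-:8][N+:6]#[C:7]c2ccccc2)cc1`. The step drawn here, read from left to right, is a loss of carbon dioxide from a 1,3,4-oxadiazol-2(3H)-one to a nitrile imine.

Start with the reactant. Its ring has five members: N8, C4, O1, C7 and N6, with a nitrogen-nitrogen bond closing N6 back onto N8. C4 is the carbonyl carbon: it stands between N8 and O1 and carries the exocyclic oxygen. C7 stands between O1 and N6 and carries a phenyl group. N8 carries the aryl group, a benzene ring with a nitro group para to N8. N6 has no substituent. Written with localised bonds, the ring has one carbon-nitrogen double bond, C7-N6, while C7-O1, C4-O1 and N8-C4 are single bonds.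

C7-O1 breaks and N8-C4 breaks. These two ring bonds share no atom. Cutting both divides the ring into two fragments: one holds C4, O1 and the carbonyl oxygen, and the other holds C7, N6 and N8 with their substituents. No bond forms between atoms previously unbonded, and one molecule gives two as drawn.

What is new in the products: C4-O1 rises to a double bond, and C4 now bears two doubly bonded oxygens, which makes the small fragment carbon dioxide. The other fragment is an open chain, with C7-N6 drawn as a triple bond. N6 bears a formal positive charge and N8 a formal negative charge, and N8 now has just two neighbours, N6 and the aryl group.

Counted from the reactant at its lowest located minimum; in this class one molecule passes through the saddle point; all at B3LYP-D3(BJ)/def2-SVP, geometries and harmonic frequencies too, as an ideal gas at 298.15 K and 1 atm. Added here are the changes in zero-point energy and thermal enthalpy and the entropy term, which is minus the temperature times the change in entropy. 52.3 kcal/mol in electronic energy, 47.3 kcal/mol in free energy: a correction of -5.0 kcal/mol. One molecule keeps its translation and nearly all its rotation: the entropy term alone comes to -2.4 kcal/mol. 83 reactions counted for the class: a median correction of -5.0 kcal/mol, four in five between -5.7 kcal/mol and -4.2 kcal/mol; here it lies inside that range. A margin of 0.8 kcal/mol around the electronic barrier less 5.0 kcal/mol took in at least four in five of these reactions: keep it for a further reaction. Here: 47.3 kcal/mol with the median correction, 47.3 kcal/mol by the calculation: 0.0 kcal/mol apart, inside the margin.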